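`Fc1cc(F)cc([C:2]#[N+:1][S-:5])c1.CC(C)(C)[C:9]#[CH:4]`

Bonds to make: C2-C4 and S5-C9, in `Fc1cc(F)cc([C:2]#[N+:1][S-:5])c1.CC(C)(C)[C:9]#[CH:4]>>CC(C)(C)[c:9]1[s:5][n:1][c:2](-c2cc(F)cc(F)c2)[cH:4]1`.

The step drawn here, read from left to right, is a 1,3-dipolar cycloaddition of a nitrile sulfide to an alkyne.

Notes on the left side. The nitrile sulfide is a chain of three atoms, C2, N1 and S5, with a triple bond from C2 to N1 and a single bond from N1 to S5. N1 carries the formal plus charge and S5 the formal minus charge. C2 carries a phenyl ring with a fluorine at each meta position, and S5 has N1 as its one neighbour. The alkyne is a terminal one: C4 carries a hydrogen, C9 carries a tert-butyl group, and C4-C9 is the triple bond.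

Right side: one molecule, holding every atom of both reactants. It is an isothiazole, a five-membered ring of one sulfur, one nitrogen and three carbons, drawn with no formal charges. Around the ring the atoms run S5, N1, C2, C4, C9 and back to S5. Two bonds form, each between the two reactants. The new bond C2-C4 joins the carbon with the fluorinated phenyl ring to the alkyne carbon with the hydrogen. The new bond S5-C9 joins the sulfur to the alkyne carbon with the tert-butyl group. No pair of bonded atoms comes apart. C2-N1 and C4-C9, each drawn triple on the left, are ring bonds in the product.

Both levels are run on one set of geometries, from B3LYP-D3(BJ)/def2-SVP; reaction energies are differences between the separate, relaxed molecules of the two sides; electronic energies in the gas phase are used throughout.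

For this step the calculation gives a reaction energy of -82.9 kcal/mol at B3LYP-D3(BJ)/def2-SVP and of -79.3 kcal/mol at B3LYP-D3(BJ)/def2-TZVP, a shift of +3.6 kcal/mol.

Among the 396 steps counted for this class, the shift has its median at +3.0 kcal/mol; +1.8 kcal/mol to +4.3 kcal/mol holds eight of ten; this step is among those counted and lies inside that span.

With a further step of this class in hand, the class's rule gives that step's reaction energy at B3LYP-D3(BJ)/def2-TZVP as the one at B3LYP-D3(BJ)/def2-SVP plus 3.0 kcal/mol, allowing 1.3 kcal/mol, as far as that span reaches from the median; such a margin covers the move from one level to the other and says nothing of the error left at the second.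

This step by the rule: -82.9 kcal/mol plus 3.0 kcal/mol comes to -79.9 kcal/mol; the calculation at B3LYP-D3(BJ)/def2-TZVP has -79.3 kcal/mol, 0.6 kcal/mol away, inside the margin.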